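Look first at what sits on the reacting atoms in the drawn reaction, `C/[N+:4]([CH2-:2])=[CH:6]/c1ccc(F)cc1.FC(F)(F)[CH:1]=[CH2:7]>>C[N:4]1[CH2:2][CH2:7][C@H:1](C(F)(F)F)[C@H:6]1c1ccc(F)cc1`. The dipole `[CH2-:2]/[N+:4](C)=[CH:6]\c1ccc(F)cc1` has C2 as a bare methylene end and C6 as an end with a 4-fluorophenyl ring, and N4 between them holds a methyl group. The alkene `[CH2:7]=[CH:1]C(F)(F)F` has a trifluoromethyl group on C1 and only hydrogens on C7. C6-C1 and C2-C7 are the two new bonds, and they close a five-membered ring. The second member starts from the dipole `[CH2-:2]/[N+:4](C)=[CH:6]\[C:8](C)=O`, with an acetyl group on C6 in place of the ring, and the alkene stays the same. The changed group sits directly on an atom that gains a bond.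

From the structures one would expect the trifluoromethyl group to make the alkene electron poor. The barrier should then depend mainly on how high-lying and how readily distorted the dipole is. The forecaster reasoned that the aryl ring would delocalize the dipole only somewhat, and that the remote fluorine would be a weak pull. It reasoned that the acetyl carbonyl would draw negative charge onto oxygen and leave a poorer donor. The forecaster expected more distortion energy in the acetyl member, with a stronger conjugation to break at C6. The forecaster concluded that the 4-fluorophenyl member would have the lower barrier, and it guessed a figure for the gap.

Unless the sentence names something else, read every energy as electronic energy at ωB97M-V/def2-TZVP on geometries from B3LYP-D3(BJ)/def2-SVP in the gas phase and every barrier as measured from the separated molecules. On the order of the two members, the blind forecast that the 4-fluorophenyl member would have the lower barrier holds: the barrier in electronic energy above the separated molecules at ωB97M-V/def2-TZVP//B3LYP-D3(BJ)/def2-SVP in the gas phase for the 4-fluorophenyl member, -4.8 kcal/mol, is lower than that for the acetyl member, -0.2 kcal/mol. The blind forecast of 2.5 kcal/mol for the gap by which the 4-fluorophenyl member would lie below the other, both barriers taken in electronic energy above the separated molecules at ωB97M-V/def2-TZVP//B3LYP-D3(BJ)/def2-SVP in the gas phase, came out 2.1 kcal/mol too small. Counted straight from the two barriers, the barrier in electronic energy above the separated molecules at ωB97M-V/def2-TZVP//B3LYP-D3(BJ)/def2-SVP in the gas phase of the 4-fluorophenyl member lies 4.6 kcal/mol below that of the acetyl member. Set beside that, the barrier in electronic energy above the separated molecules at B3LYP-D3(BJ)/def2-SVP in the gas phase for the acetyl member, -5.7 kcal/mol, is higher than that for the 4-fluorophenyl member, -8.6 kcal/mol.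

Now the transition states, one bond at a time. Begin at C6, the atom that carries the changed group, with C6-C1. C6-C1 at the transition state of the 4-fluorophenyl member, 2.59 Å, is longer than that bond at the transition state of the acetyl member, 2.55 Å. Bond orders are Wiberg bond orders in the IAO basis, at B3LYP-D3(BJ)/def2-SVP. How far has that bond come? The share of its change in bond order that C6-C1 has made at the transition state of the acetyl member, 19%, and that at the transition state of the 4-fluorophenyl member, 15%, are about the same. Then C2-C7, at the other end of the dipole. C2-C7 at the transition state of the acetyl member, 2.26 Å, is shorter than that bond at the transition state of the 4-fluorophenyl member, 2.42 Å. And how far has this one come? The share of its change in bond order that C2-C7 has made at the transition state of the 4-fluorophenyl member, 22%, is smaller than that at the transition state of the acetyl member, 32%. Within each member, C6-C1 at the transition state of the 4-fluorophenyl member, 2.59 Å, is longer than C2-C7, 2.42 Å, and C6-C1 at the transition state of the acetyl member, 2.55 Å, is longer than C2-C7, 2.26 Å. The transition state is early in both members. At the product end of the path, the reaction energy in electronic energy between the separate, relaxed molecules of the two sides at ωB97M-V/def2-TZVP//B3LYP-D3(BJ)/def2-SVP in the gas phase for the 4-fluorophenyl member, -77.0 kcal/mol, is lower than that for the acetyl member, -59.3 kcal/mol.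

And the C2-C7 distance at the transition state: how does it go with the barrier in this pair?

In this pair the lower barrier in electronic energy above the separated molecules at ωB97M-V/def2-TZVP//B3LYP-D3(BJ)/def2-SVP in the gas phase goes with the longer C2-C7 distance at the transition state.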